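`C[N:6]([CH2:3][CH:7]=[CH2:5])[C:1](c1ccc(Br)cc1)=[CH2:8]`

N6 carries a methyl group. It is also bonded to C3 of an allyl unit, whose double bond joins C7 and C5, and to C1, which bears a bromophenyl group and a double bond to the terminal C8. The step as drawn is `C[N:6]([CH2:3][CH:7]=[CH2:5])[C:1](c1ccc(Br)cc1)=[CH2:8]>>C/[N:6]=[C:1](/c1ccc(Br)cc1)[CH2:8][CH2:5][CH:7]=[CH2:3]`. The step drawn here, read from left to right, is a Claisen-type [3,3]-sigmatropic rearrangement of an allyl vinyl or allyl aryl ether, sulfide or amine.

Which bonds change? Across the arrow, C8-C5 forms and N6-C3 breaks. At the transition state the reacting atoms form a ring of six atoms, in a chair shape.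

How high should the climb be? The forecaster reasoned that the breaking nitrogen-carbon bond was weaker than a carbon-carbon bond. The forecaster expected the nitrogen lone pair to push electron density into C8 and to make that carbon a good terminus for the new bond. The forecaster concluded that both effects would lower the barrier relative to an all-carbon rearrangement.

Where should the step end? The forecaster reasoned that an enamine would become an imine and trade a carbon-carbon double bond for a stronger carbon-nitrogen double bond. It expected a weak nitrogen-carbon single bond to give way to a carbon-carbon single bond. The forecaster concluded that the product would lie clearly below the reactant.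

What does the calculation give for the height? The level is ωB97M-V/def2-TZVP//B3LYP-D3(BJ)/def2-SVP in the gas phase and the energies are given in electronic energy, unless something else is named; a barrier is counted from the reactant at its lowest located minimum. The saddle point stands at a barrier of 37.2 kcal/mol in electronic energy above the reactant at its lowest located minimum at ωB97M-V/def2-TZVP//B3LYP-D3(BJ)/def2-SVP in the gas phase. The blind forecast of 26.0 kcal/mol for the barrier in electronic energy above the reactant at its lowest located minimum at ωB97M-V/def2-TZVP//B3LYP-D3(BJ)/def2-SVP in the gas phase came out 11.2 kcal/mol too low.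

Does the figure depend on the kind of energy? Zero-point energy is the vibrational energy that a molecule keeps even in its lowest vibrational state. With that term included, the calculation arrives at a barrier of 36.3 kcal/mol in electronic energy with zero-point energy above the reactant at its lowest located minimum at ωB97M-V/def2-TZVP//B3LYP-D3(BJ)/def2-SVP in the gas phase. The next entry is a barrier of 35.8 kcal/mol in enthalpy above the reactant at its lowest located minimum at ωB97M-V/def2-TZVP//B3LYP-D3(BJ)/def2-SVP in the gas phase. Then comes a barrier of 37.7 kcal/mol in free energy (harmonic, 1 atm) above the reactant at its lowest located minimum at ωB97M-V/def2-TZVP//B3LYP-D3(BJ)/def2-SVP in the gas phase. Next in line is a barrier of 37.1 kcal/mol in free energy (low modes after Grimme, 1 atm) above the reactant at its lowest located minimum at ωB97M-V/def2-TZVP//B3LYP-D3(BJ)/def2-SVP in the gas phase.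

What happens on the same geometries at other levels? The barrier in electronic energy above the reactant at its lowest located minimum in the gas phase, always with the saddle point and the minima on both sides as optimised at B3LYP-D3(BJ)/def2-SVP, comes to 32.9 kcal/mol at B3LYP-D3(BJ)/def2-SVP, 30.6 kcal/mol at B3LYP-D3(BJ)/6-31G(d), 32.4 kcal/mol at B3LYP-D3(BJ)/def2-TZVP, 34.6 kcal/mol at M06-2X/6-31G(d) and 37.2 kcal/mol at ωB97M-V/def2-TZVP. With another functional and basis set, in electronic energy in the gas phase, the change from B3LYP-D3(BJ)/def2-SVP to M06-2X/6-31G(d)//B3LYP-D3(BJ)/def2-SVP raises the barrier, counted from the reactant at its lowest located minimum, by 1.7 kcal/mol.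

Solvent shifts come last. Going from the gas phase to a conductor-like polarizable continuum model of toluene at B3LYP-D3(BJ)/def2-SVP, in electronic energy, moves the barrier, counted from the reactant at its lowest located minimum, by 0.2 kcal/mol, which counts as about the same. Then, going from the gas phase to a conductor-like polarizable continuum model of acetonitrile at B3LYP-D3(BJ)/def2-SVP, in electronic energy, moves the barrier, counted from the reactant at its lowest located minimum, by 0.5 kcal/mol, which counts as about the same.

Where does the step lead? The path ends on a reaction energy in electronic energy between the minima at the two ends of the path at ωB97M-V/def2-TZVP//B3LYP-D3(BJ)/def2-SVP in the gas phase that comes to -6.8 kcal/mol. The step also shows a reaction energy in electronic energy between the separate, relaxed molecules of the two sides at ωB97M-V/def2-TZVP//B3LYP-D3(BJ)/def2-SVP in the gas phase that comes to -6.5 kcal/mol. The blind forecast of -17.0 kcal/mol for the reaction energy in electronic energy between the separate, relaxed molecules of the two sides at ωB97M-V/def2-TZVP//B3LYP-D3(BJ)/def2-SVP in the gas phase came out 10.5 kcal/mol too low.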